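The forecaster saw the structures, the bonds that change, the level and the medium. It saw no number of the calculation: no energy, no length, no bond order. I begin with the same drawing, so here is the step: `C[SiH:5](C)[C:3](c1ccc(C(F)(F)F)cc1)=[O:8]>>C[SiH:5](C)[O:8][C:3]c1ccc(C(F)(F)F)cc1`.

As drawn, from left to right, this step is a 1,2-shift of silicon from carbon to oxygen in an acylsilane.

I read the left side atom by atom. Si5 carries two methyl groups and one hydrogen, and it is bonded to C3. C3 is bonded to the aryl ring and has a double bond to O8. The ring carries a trifluoromethyl group para to C3. Now the right side. Si5 keeps its two methyl groups and its hydrogen, but its link to the rest of the molecule runs through O8. C3 has two neighbours left, the ring and O8. So I can name the changes. Si5-O8 forms. Si5-C3 breaks. C3-O8 drops to a single bond.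

Now the forecaster's reasoning. The forecaster reasoned that C3 would become a carbene centre. It thought the strength of the new silicon-oxygen bond would pull the step along. It reasoned that the carbene end should still make the step uphill. It expected a late transition state because the step should be uphill. The forecaster pictured silicon bridging the carbon-oxygen bond and bonded partly to both atoms. It reasoned that silicon would migrate readily. It thought the aryl ring would help the developing centre at C3. It guessed one value for the barrier. It expected Si5-C3 to be stretched at the transition state. It expected Si5-O8 to be short already. A product-like geometry should appear at the top of the path.

Those are the commitments. I turn to the calculation and take one question at a time. Energies need a convention. Here the level is ωB97M-V/def2-TZVP//B3LYP-D3(BJ)/def2-SVP in the gas phase, energies are told in electronic energy and a barrier is measured from the minimum at the reactant end of the path, save where something else is named.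

How high is the climb? With the saddle point and the minima on both sides kept as optimised at B3LYP-D3(BJ)/def2-SVP, the barrier in electronic energy above the minimum at the reactant end of the path in the gas phase comes to 36.6 kcal/mol at B3LYP-D3(BJ)/def2-SVP, 33.1 kcal/mol at B3LYP/6-31G(d), 32.2 kcal/mol at PBE0-D3(BJ)/def2-TZVP, 32.5 kcal/mol at ωB97X-D/def2-TZVP and 29.5 kcal/mol at ωB97M-V/def2-TZVP. The blind forecast of 28.0 kcal/mol for the barrier in electronic energy above the minimum at the reactant end of the path at ωB97M-V/def2-TZVP//B3LYP-D3(BJ)/def2-SVP in the gas phase lies 1.5 kcal/mol under the calculated value and counts as a hit.

The far end of the path is my next question. The calculation gives a reaction energy that comes to 23.9 kcal/mol between the minima at the two ends of the path, in electronic energy at ωB97M-V/def2-TZVP//B3LYP-D3(BJ)/def2-SVP in the gas phase.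

What does a surrounding continuum do to the barrier? The barrier, counted from the reactant at its lowest located minimum, rises by 1.3 kcal/mol on the way from the gas phase into a conductor-like polarizable continuum model of acetonitrile, at B3LYP-D3(BJ)/def2-SVP, in electronic energy. And with the other continuum model? The barrier, counted from the reactant at its lowest located minimum, moves by 0.9 kcal/mol on the way from the gas phase into the SMD (solvation model based on density) continuum model of acetonitrile, at B3LYP-D3(BJ)/def2-SVP, in electronic energy: the two values count as about the same.

Now the geometry, and I take the breaking bond. The optimised reactant has an Si5-C3 distance of 1.94 Å at the reactant end of the path. The optimised transition state has an Si5-C3 distance of 2.05 Å at the transition state. The forecast of 2.25 Å for Si5-C3 is 0.20 Å longer than the calculated value.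

Now the forming bond. The structure at the far end has an Si5-O8 distance of 1.74 Å at the product end of the path. The saddle point of the path has an Si5-O8 distance of 1.86 Å at the transition state. The forecast of 1.92 Å for Si5-O8 is 0.06 Å longer than the calculated value and counts as a hit.

Distances are one measure, and electrons give me two others. By bond order is meant the Wiberg bond order in the IAO basis, by charge the IAO charge, at B3LYP-D3(BJ)/def2-SVP.

I check the charges atom by atom, reactant beside transition state. Silicon comes with a charge of 0.89 e on Si5 at the reactant end of the path and a charge of 1.10 e on Si5 at the transition state. The carbon comes with a charge of 0.12 e on C3 at the reactant end of the path and a charge of 0.02 e on C3 at the transition state. The oxygen comes with a charge of -0.40 e on O8 at the reactant end of the path and a charge of -0.47 e on O8 at the transition state.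

Now the bond orders at the top of the path. The calculation shows Si5-O8 with a bond order of 0.42, Si5-C3 with a bond order of 0.49 and C3-O8 with a bond order of 1.55.

How far has each bond come? Si5-O8 has covered 59% of the way to its product bond order, and Si5-C3 has covered 45% of the way to its product bond order. The two forming and breaking bonds have made 52% of their change in bond order on average. The blind forecast that the transition state would be late does not hold: the transition state is central.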